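Before any number, what sits on and next to the reacting atoms in `C1(O[C@H]2[C@H]([C@H](CCl)O[C@@H]2n2[c:8]([Cl:3])nc3c2cc(Cl)c(Cl)c3)O1)(C)C.C[S-:1]>>C([C@H]1[C@@H]2OC(C)(C)O[C@@H]2[C@@H](n2[c:8](nc3c2cc(c(c3)Cl)Cl)[S:1]C)O1)Cl.[Cl-:3]`? C8 carries Cl3 and is bonded to two ring nitrogens. One of these nitrogens bears a carbon of a second ring that holds an oxygen; the other nitrogen bears no substituent. S1 carries a methyl group and a formal negative charge. Three further chlorines stand in the substrate, two on the benzene ring and one on a chloromethyl group, and the drawn reaction leaves all three in place. Two changes have to happen at C8: C8-S1 forms and C8-Cl3 breaks. The drawing shows an attack by an anion at an aromatic carbon that carries a halogen.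

What has to be known next? How close to C8 is sulfur at the transition state, and has C8-Cl3 stretched there? For the forming bond, the computation shows C8-S1 of length 2.51 Å in the transition state against a C8-S1 distance of 1.75 Å at the path's product end. For the breaking bond, the reactant side has C8-Cl3 measuring 1.71 Å at the reactant end, and beside it stands a C8-Cl3 distance of 1.76 Å in the transition structure.

Distances are one measure; for a second, GFN2-xTB supplied both the charges and the Wiberg bond orders. How much of each bond is present in the saddle structure? The answer comes as C8-S1 with a bond order of 0.34 at the transition state and C8-Cl3 with a bond order of 0.93. Which partner gives up electrons in that structure? Here the methanethiolate has given up charge at the transition state, and the substrate has taken up charge at the saddle point.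

Two questions remain open: how high is the step, and where does it end? The scale is gas-phase electronic energy, from the complex of both partners, where nothing else is named. OrbMol v2 (a neural network potential) supplied both geometries and energies. The height comes out as a barrier of 5.2 kcal/mol. For the step as a whole, the computation returns a -30.6 kcal/mol reaction energy, from start to end of the path, where the products lie together as one complex. The path was followed from a single initial conformer. The potential imitates ωB97M-V in def2-TZVPD. The energy of the saddle point was lowered by three tenths of a kcal/mol, to match DFT on like steps.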